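Question: what does "the barrier" mean for the cycloaddition of `C=CC(=C)Cl` with `C=CC(=O)N(C)C`, and how high is it under each convention?

Read the structures as drawn. In the diene `Cl[C:9]([CH:6]=[CH2:7])=[CH2:1]` the chlorine sits on C9, an inner carbon, while the ends C1 and C7 are plain methylene groups. In the dienophile `CN(C)C(=O)[CH:2]=[CH2:8]` the dimethylamide group hangs on C2, and C8 is a methylene end. C7-C2 forms and C1-C8 forms, so a ring of six atoms closes. C1-C9, C6-C7 and C2-C8 drop to single bonds, while C6-C9 rises to a double bond, and it still bears the chlorine in the product `CN(C)C(=O)[C@@H]1CC=C(Cl)CC1`.

The forecaster reasoned that the amide nitrogen feeds electron density back into the carbonyl group, so that the alkene should be only mildly electron-poor. The forecaster judged that chlorine should do little to activate the diene. It expected a barrier like that of a slightly activated parent pair. For the reaction energy the forecaster reasoned that trading two pi bonds for two sigma bonds should release a typical amount of energy, and that the loss of the amide's conjugation to the alkene should cost a little.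

Now the convention: the level is ωB97M-V/def2-TZVP//B3LYP-D3(BJ)/def2-SVP in the gas phase and the energies are given in electronic energy, unless something else is named; a barrier is counted from the separated molecules. In that convention the calculation gives a barrier of 16.9 kcal/mol in electronic energy above the separated molecules at ωB97M-V/def2-TZVP//B3LYP-D3(BJ)/def2-SVP in the gas phase. On the height of the saddle point, the blind forecast of 18.0 kcal/mol for the barrier in electronic energy above the separated molecules at ωB97M-V/def2-TZVP//B3LYP-D3(BJ)/def2-SVP in the gas phase came out 1.1 kcal/mol too high, which counts as a hit. On the energy of the whole reaction, the blind forecast of -37.0 kcal/mol for the reaction energy in electronic energy between the separate, relaxed molecules of the two sides at ωB97M-V/def2-TZVP//B3LYP-D3(BJ)/def2-SVP in the gas phase came out 12.1 kcal/mol too high.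

Next, the kind of energy. Zero-point energy is the vibrational energy that a molecule keeps even in its lowest vibrational state. According to the calculation, going from electronic energy to electronic energy with zero-point energy raises the barrier by 1.8 kcal/mol. One kind further on, going from electronic energy to enthalpy moves the barrier by 0.9 kcal/mol, which counts as about the same. For the free energy the calculation gives a barrier of 32.4 kcal/mol in free energy (harmonic, 1 atm) above the separated molecules at ωB97M-V/def2-TZVP//B3LYP-D3(BJ)/def2-SVP in the gas phase. With the low modes treated differently it gives a barrier of 32.8 kcal/mol in free energy (low modes after Grimme, 1 atm) above the separated molecules at ωB97M-V/def2-TZVP//B3LYP-D3(BJ)/def2-SVP in the gas phase. With the other standard state it gives a barrier of 30.9 kcal/mol in free energy (low modes after Grimme, 1 M) above the separated molecules at ωB97M-V/def2-TZVP//B3LYP-D3(BJ)/def2-SVP in the gas phase.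

Finally, the starting point of the count. The two partners can form a complex ahead of the saddle point, and from there the calculation gives a barrier of 18.2 kcal/mol in electronic energy above the complex of the two partners at ωB97M-V/def2-TZVP//B3LYP-D3(BJ)/def2-SVP in the gas phase. In free energy from the same zero it gives a barrier of 21.5 kcal/mol in free energy (low modes after Grimme, 1 atm) above the complex of the two partners at ωB97M-V/def2-TZVP//B3LYP-D3(BJ)/def2-SVP in the gas phase. At the level of the geometries, counted from the complex of the two partners the barrier in electronic energy at B3LYP-D3(BJ)/def2-SVP in the gas phase is 2.8 kcal/mol higher than counted from the separated molecules. The depth of the complex is no sharp number here: in a double-zeta basis close partners borrow each other's basis functions, and that lowers both the complex and the transition state by a few kcal/mol against the separated molecules. The path computed for this step runs through the endo saddle point.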